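`CO[c:9]1[cH:7][cH:4]o[cH:2]1.c1csc([CH:1]=[O:3])c1>>CO[C:9]1=[CH:7][C@@H:4]2O[C@H:2]1[O:3][C@@H:1]2c1cccs1`

`N#C[c:9]1[cH:7][cH:4]o[cH:2]1.c1csc([CH:1]=[O:3])c1>>N#C[C:9]1=[CH:7][C@@H:4]2O[C@H:2]1[O:3][C@@H:1]2c1cccs1`

As drawn, from left to right, either reaction is a hetero-Diels-Alder reaction of a diene with a heterodienophile.

The methoxy member and the cyano member share one aldehyde: a thiophene ring carrying a formyl group, whose carbon is C1 and whose oxygen is O3, and the C1-O3 double bond is the heterodienophile. The diene in each case is a furan, a ring of five atoms running through C2, C9, C7, C4 and the ring oxygen; its two ends, C2 and C4, are the carbons bonded to that oxygen. Two bonds form: C4-C1 and C2-O3. No drawn bond breaks. Of the bonds already present, C1-O3 drops to a single bond, C4-C7 drops to a single bond, C9-C2 drops to a single bond, and C7-C9 rises to a double bond. The one group that differs stands on C9: the methoxy member has a methoxy group there, bound through its oxygen, and the cyano member has a cyano group, bound through its carbon. C9 forms no new bond; it is directly bonded to C2, an atom that forms one, and stands two bonds from C4. Each product is a bicycle whose bridgeheads C2 and C4 are joined by the former furan oxygen, by the doubly bonded pair C7 and C9, and by the pair O3 and C1, and C1 keeps the thiophene ring.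

Each structure is the one optimised in the gas phase, and the solvent model is laid on it by a single point; no lower barrier is named where the two lie within 1.0 kcal/mol; every barrier below is an electronic energy at B3LYP-D3(BJ)/def2-SVP; a barrier means, for both members, the height above the separated molecules. The methoxy member's barrier stands at 25.7 kcal/mol and the cyano member's at 26.8 kcal/mol in the gas phase; between the two lies a gap of 1.1 kcal/mol, the methoxy member being the lower. In a conductor-like polarizable continuum model of toluene, the methoxy member has a barrier of 26.1 kcal/mol and the cyano member one of 27.9 kcal/mol; the gap is 1.8 kcal/mol, and the lower barrier is the methoxy member's. From the gas phase to the conductor-like model of toluene the methoxy member's barrier moves by +0.4 kcal/mol and the cyano member's by +1.1 kcal/mol; the cyano member's barrier less the methoxy member's makes a gap of +1.1 kcal/mol before the change and of +1.8 kcal/mol after, a move of 0.7 kcal/mol. For the 507 pairs counted in this class, which 515 reactions make up, the median size of a barrier's move is 0.5 kcal/mol, that of a gap's move 0.3 kcal/mol; 0.7 kcal/mol or less holds for eight of ten gaps; of the 355 pairs whose gap is called in the gas phase, the order is kept in the conductor-like model of toluene by 337, turned round by none and too close to call for 18; this pair is one of those counted. When a further pair of the class is taken up, the gap in the gas phase carries over to the conductor-like model of toluene as it is, within 0.7 kcal/mol in eight cases of ten; the barriers themselves move somewhat further: 0.5 kcal/mol in the median against 0.3 kcal/mol, less than twice as far; the 0.7 kcal/mol comes from the spread of the gaps' moves and holds nothing of the error of the continuum model. This pair's own move of the gap, 0.7 kcal/mol, lies within the 0.7 kcal/mol of eight in ten; the pair's order holds: the methoxy member has the lower barrier in the gas phase and in the conductor-like model of toluene.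

How often such an estimate holds was counted on some computed cases of the class; for further cases it may hold less often.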